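`[Rh+2:4]<-1<-2<-3<-4(<-[n:1]5c(-c6[cH:6]cncc6)cc(cc5-c5cccs5)-c5ccsc5)(<-[cH]5[cH]4[cH]3[cH-]2[cH]51)[O:3]C(C)=[O:5]`

On both sides of the step, Rh4 keeps its cyclopentadienyl ring and N1 of the central pyridine, whose two thienyl groups stay in place. The step runs as follows: `[Rh+2:4]<-1<-2<-3<-4(<-[n:1]5c(-c6[cH:6]cncc6)cc(cc5-c5cccs5)-c5ccsc5)(<-[cH]5[cH]4[cH]3[cH-]2[cH]51)[O:3]C(C)=[O:5]>>[Rh+2:4]1<-2<-3<-4<-5(<-[cH]6[cH]5[cH]4[cH]3[cH-]26)(<-[n:1]2c(-c3sccc3)cc(cc2-c2[c:6]1cncc2)-c1cscc1)<-[O:3]=C([OH:5])C`. The step is a metalation of an aromatic carbon by rhodium, with the proton passed to a bound carboxylate. By the drawing, Rh4-C6 and H6-O5 form, and C6-H6 breaks. At the start Rh4 bears cyclopentadienyl and acetate. At the start C6 touches Rh4, though no bond is drawn. The complex is a singly charged cation, taken without a counterion. Both geometries and energies were produced by the neural network potential OrbMol v2.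

The forecaster, given the drawing, the kind of step and a note on the starting form but no number, reasoned that N1 would hold the pendant pyridine ring beside the metal while rotation about the bond between the rings carried C6 toward Rh4, closing a five-membered metallacycle. With that contact already in place, much of the cost of approach and twisting seemed paid, and O5, free on the acetate held through O3, could swing toward H6 in a six-membered arrangement. The unsubstituted cyclopentadienyl ring and the cationic complex suggested a strongly electrophilic metal, and the electron-poor ring bearing C6 suggested an acidic H6, though also a weaker first contact between arene and metal; the forecaster settled on a concerted step with a fairly low barrier. For the product it weighed a strong Rh4-C6 bond and a favourable chelate against the exchange of acetate for a weaker, neutral acetic acid ligand held through O3, whose new hydroxyl group had few hydrogen-bonding partners, and it judged that these effects nearly cancelled, leaving a slightly downhill step. At the saddle point it pictured Rh4-C6 as almost formed and C6-H6 as clearly stretched, with the proton roughly midway between C6 and O5.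

OrbMol v2 aims to copy ωB97M-V/def2-TZVPD; a small network trained at this level on similar steps corrected its electronic energies. Electronic energies hold no zero-point energy, and a hydrogen moves in this step. Values are gas-phase electronic energy, measured from the starting minimum. The path passes through a saddle point 9.3 kcal/mol above the start. The barrier comes from one starting conformer. The barrier starts from the form with a free carboxylate arm, not from the chelate. For the barrier the guess came to 11.0 kcal/mol, 1.7 kcal/mol too high. The second minimum sits 10.8 kcal/mol below the first. The profile also holds a return barrier of 20.1 kcal/mol. For end minus start the guess came to -3.0 kcal/mol, 7.8 kcal/mol too high.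

The geometries follow the proton and the new metallacycle. Rh4-C6 is 2.20 Å in the transition state, against 2.47 Å in the reactant form and 2.01 Å in the product form. The guess for Rh4-C6 at the transition state, 2.16 Å, was 0.04 Å too short. C6-H6 is 1.08 Å in the reactant form and 1.26 Å at the saddle point. The guess for C6-H6 in the transition structure, 1.36 Å, lay 0.10 Å too long. H6-O5 goes from 1.40 Å in the transition state to 0.98 Å in the product form. The angle C6-H6-O5 measures 166° at the saddle. In the product form O3 belongs to acetic acid, still attached to Rh4. Rh4-O3 reads 2.07 Å at the saddle, against 2.04 Å in the reactant form and 2.15 Å in the product form. The angle N1-Rh4-C6 runs from 78° at the transition state to 79° in the product form, and the angle O3-Rh4-C6 measures 100° in the transition state.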